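Which groups sit on or next to the reacting atoms of `C[C:3]#[N+:7][N-:2][C:1](c1ccc(Br)cc1)=[O:5]>>C[c:3]1[n:7][n:2][c:1](-c2ccc(Br)cc2)[o:5]1`? C3 bears a methyl group, and C1 bears a para-bromophenyl group. O5 is the carbonyl oxygen on C1. N2, next to C1, carries the formal negative charge, and N7, between N2 and C3, carries the formal positive charge.

As drawn, from left to right, this step is a ring closure of an N-acyl nitrile imine to a 1,3,4-oxadiazole.

What is each molecule? The reactant is an open chain running C3, N7, N2, C1, O5, with formal charges on its two nitrogens and none overall. The product is free of formal charges and has a five-membered ring of two carbons, two nitrogens and one oxygen.

Which bonds change between these atoms? C3-O5 forms, joining the two ends of the chain, and this new bond closes the ring. C1-O5 drops to a single bond. N2-C1 rises to a double bond in the ring written with alternating bonds. C3-N7, drawn triple in the reactant, is a double bond in that same form of the ring.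

Each barrier stands above the reactant at its lowest located minimum; no structure was relaxed in a solvent model: each such model acts on the gas-phase geometries as they are; all barriers rest on electronic energies from B3LYP-D3(BJ)/def2-SVP. This step has a barrier of 7.1 kcal/mol in the gas phase and one of 7.9 kcal/mol in a conductor-like polarizable continuum model of toluene: the change of medium shifts the barrier by +0.8 kcal/mol. In the class as counted, 134 steps, the barrier shifts by a median of +0.8 kcal/mol, in eight of ten steps by +0.3 kcal/mol to +1.0 kcal/mol; this step, itself counted, lies within that span. With a further step of the class in view, the class's rule gives that step's barrier in the conductor-like model of toluene as the one in the gas phase plus 0.8 kcal/mol; the margin that goes with the estimate is 0.5 kcal/mol, the farthest that the span runs from its median; the margin tells how well the one medium's barrier can stand in for the other's, nothing on the continuum model's accuracy; at 0.5 kcal/mol the margin is over half of the median's 0.8 kcal/mol: the rule says which way the barrier shifts rather than how far. For the step at hand, 7.1 kcal/mol plus 0.8 kcal/mol gives 7.9 kcal/mol, the very value computed in the conductor-like model of toluene, to the tenth; with nothing added the gap would be 0.8 kcal/mol.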